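Student: When this beta-lactone opens, `CC(C)C[C@:3]1(C(F)(F)F)[CH2:5][C:1](=O)[O:8]1>>CC(C)C[C:3](C(F)(F)F)=[O:8].O=[C:1]=[CH2:5]`, how far along its path does the saddle point lie, and where does that stand among steps of its kind?

Tutor: Begin with the bonds. Two bonds have to be broken, C5-C3 and O8-C1. The two ring bonds that remain, C5-C1 and C3-O8, each rise to a double bond. The step drawn here, read from left to right, is a [2+2] cycloreversion of a beta-lactone to a ketene and a carbonyl compound.

Now take the structures one at a time, starting with the reactant, `CC(C)C[C@:3]1(C(F)(F)F)[CH2:5][C:1](=O)[O:8]1`. It holds a four-membered ring with one oxygen in it. Going round, the ring runs from C3 to C5, from C5 to C1, from C1 to O8, and from O8 back to C3. C1 is the carbonyl carbon of the lactone, and its exocyclic oxygen stays on it from one side of the arrow to the other. C5 is a methylene group between C1 and C3, and it bears two hydrogens and nothing else. O8 is the ring oxygen between C1 and C3, and it carries no group of its own. C3 is the stereocentre of the reactant. Besides its ring bonds to C5 and O8, it bears a trifluoromethyl group and an isobutyl group.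

Each ring atom gives up exactly one of its ring bonds: C3 and C5 part from each other, and so do C1 and O8. The one molecule becomes two. C3 and O8 make up the carbonyl group of the ketone `CC(C)C[C:3](=[O:8])C(F)(F)F`. The trifluoromethyl and isobutyl groups stay on C3, which carries no stereo mark in this product. C1 and C5, with the exocyclic oxygen, make up ketene, `[CH2:5]=[C:1]=O`, and C5 is its methylene end. Every substituent of the reactant thus ends up on the ketone, and the ketene holds only the two hydrogens of C5 and its oxygen.

A single saddle point lies on the path between these structures. Your question is how far C5-C3 and O8-C1 have come at that point.

At B3LYP-D3(BJ)/def2-SVP in the gas phase: electronic energies, counted from the minimum at the reactant end of the path; a bond's progress is the share made of its change in Wiberg bond order between the path's two ends. 54.0 kcal/mol up to the saddle point, +27.6 kcal/mol from end to end of the path. The saddle point in numbers: C5-C3 2.11 Å (bond order 0.40) and O8-C1 1.96 Å (bond order 0.31). At the saddle point the two breaking bonds have come 65% of their way on the mean; its class, 143 steps computed alike, has a median of 62%, with eight of ten from 55% to 68%: this step lies inside that span. Up to a reaction energy of +25.4 kcal/mol, their median, these steps make up the less uphill half, with saddle points at a median of 57%; the other half at 65%: in this class the bonds have come less far at the saddle points of the less uphill steps; this step is of the more uphill half. Three classes computed alike, in the order of their median reaction energies, each with that median and with the median of how far the bonds have come at its saddle points: 149 steps of the kind a 1,3-dipolar cycloaddition of a nitrile imine to an alkyne: -107.9 kcal/mol, 15%; 195 steps of the kind a rearrangement of an isocyanide to a nitrile: -19.3 kcal/mol, 61%; this step's own class, 143 steps: +25.4 kcal/mol, 62%. A next step of this step's class has 7 points to allow for around the class's median: eight of ten or more of its steps keep within that; less far the less uphill that next step is.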